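Begin at the reactant end of the path, with the drawing as the sole evidence so far: `C[C:2](C)=[N+:9]=[N-:5].C/[CH:7]=[CH:1]/C1OCCO1>>C[C:2]1(C)[N:9]=[N:5][C@@H:7](C)[C@@H:1]1C1OCCO1`. The step drawn here, read from left to right, is a 1,3-dipolar cycloaddition of a diazo compound to an alkene.

Which atom carries what? Check them one by one. In the left-hand molecule, C2 carries two methyl groups and is joined by a double bond to N9. N9 bears the positive formal charge and is joined in turn to N5, which bears the negative formal charge and stands at the end of the chain. In the right-hand molecule, C7 and C1 are joined by a double bond. C7 carries a methyl group and one hydrogen. C1 carries one hydrogen and a ring substituent. That substituent is a five-membered ring with two oxygen atoms, and it stands unchanged on the right of the arrow. The drawing pairs C2 with C1 and N5 with C7. Two bonds form, C2-C1 and N5-C7. C2-N9 drops to a single bond. C1-C7 drops to a single bond. The drawn product holds a new five-membered ring of three carbons and two nitrogens, with a double bond between the nitrogens.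

That much can be read off the structures; all else has to be tested against the calculation. Each new bond will be judged by its length and by its order, and the bond orders are of Wiberg's kind, in the IAO basis. For the energies, unless something else is named, barriers are counted from the complex of the two partners and given in electronic energy, in the gas phase, at B3LYP-D3(BJ)/def2-SVP.

How far does C2 stand from C1, and N5 from C7, as the stretch of changing bonds opens? In the calculation, the point at 2% of the stretch of the path in which the bonds change has an electronic energy at B3LYP-D3(BJ)/def2-SVP in the gas phase of 7.8 kcal/mol above the complex of the two partners, with 2.76 Å for C2-C1 (bond order 0.05), 2.64 Å for N5-C7 (0.05).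

Where does the transition state lie? The transition state is reached at 41% of the stretch of the path in which the bonds change.

How high does it stand? The calculation finds a 16.1 kcal/mol barrier in electronic energy above the complex of the two partners at B3LYP-D3(BJ)/def2-SVP in the gas phase. Beside that stands a 17.8 kcal/mol barrier in electronic energy above the complex of the two partners at ωB97M-V/def2-TZVP//B3LYP-D3(BJ)/def2-SVP in the gas phase.

And what do C2-C1 and N5-C7 look like at that place? On the computed path, the point at 41% of the stretch of the path in which the bonds change has an electronic energy at B3LYP-D3(BJ)/def2-SVP in the gas phase of 16.1 kcal/mol above the complex of the two partners, with 2.32 Å for C2-C1 (bond order 0.31), 2.23 Å for N5-C7 (0.30).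

Then, the path goes on beyond the point at 41% of that stretch: the energy there is still 47.5 kcal/mol above the minimum at the product end of the path. The computed step has a reaction energy that comes to -31.4 kcal/mol in electronic energy between the minima at the two ends of the path at B3LYP-D3(BJ)/def2-SVP in the gas phase.

Do C2-C1 and N5-C7 change together, or one after the other? Along the path C2-C1 and N5-C7 change together. The path runs in one stage.

Which of the two has come further at the transition state? At the transition state, C2-C1 and N5-C7 are about equally far along.

Is that transition state early or late? Early or late is judged here by the bond orders: on average the two forming bonds have come 32% of their way at the transition state (early under 40%, late over 60%), which makes it early; the place on the way, in per cent of the stretch, is a second measure. This step's reaction energy is better taken from ωB97M-V/def2-TZVP, which on the same geometries gives -40.1 kcal/mol.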